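The bonds to be made and broken carry their atom labels in `C[Si:5](C)(C)[C:6](c1ccc(C(F)(F)F)cc1)=[O:9]>>C[Si:5](C)(C)[O:9][C:6]c1ccc(C(F)(F)F)cc1`: Si5-O9 forms and Si5-C6 breaks. The step drawn here, read from left to right, is a 1,2-shift of silicon from carbon to oxygen in an acylsilane.

What is the molecule on the left? It is a neutral acylsilane. Its carbonyl carbon C6 has a double bond to O9 and two single bonds, one to Si5 and one to a benzene ring. C6 carries no hydrogen, and O9 has C6 as its one neighbour.

What does the silicon carry? Si5 bears three methyl groups, and C6 is its fourth neighbour. The drawing has a trimethylsilyl group on the carbonyl carbon.

What does the ring carry? The ring has six carbons. Its one substituent beyond the acyl carbon is a trifluoromethyl group, para to the bond to C6.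

What is the molecule on the right? It is a neutral isomer of the one on the left, with no atom added or removed. Si5 now has O9 as its fourth neighbour, and O9 has two neighbours, Si5 and C6.

What has become of the carbonyl? C6-O9 drops to a single bond. C6 has two neighbours, O9 and the benzene ring, and it carries no hydrogen. The drawing has a divalent carbon at C6, which makes the product a siloxycarbene with a neutral carbene centre.

Electronic energies in the gas phase are used throughout; a reaction energy is the difference between the reactant and the product, each at its lowest located minimum; both levels are run on one set of geometries, from B3LYP-D3(BJ)/def2-SVP.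

From M06-2X/def2-TZVP to ωB97M-V/def2-TZVP this step's reaction energy goes from 21.5 kcal/mol to 21.9 kcal/mol: the reaction energy shifts by +0.4 kcal/mol.

Over 105 counted steps of this class, the shift has a median of +0.6 kcal/mol, eight of ten from +0.3 kcal/mol to +0.8 kcal/mol; among those counted, this step lies inside that span.

For a further step of this class, its reaction energy at M06-2X/def2-TZVP plus 0.6 kcal/mol stands for the one at ωB97M-V/def2-TZVP, allowing 0.3 kcal/mol (how far that span reaches from its median); such a margin covers the move from one level to the other and says nothing of the error left at the second.

This step by the rule: 21.5 kcal/mol plus 0.6 kcal/mol comes to 22.1 kcal/mol, against 21.9 kcal/mol at ωB97M-V/def2-TZVP, a gap of 0.2 kcal/mol, inside the margin.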